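Question: for `COc1ccc2c(C(F)(F)F)c(OC)ccc2c1C(N(C[C:3](=O)[O-:6])C)=O.C=C[CH2:1][Br:4]>>FC(F)(F)c1c(ccc2c(C(N(C)C[C:3]([O:6][CH2:1]C=C)=O)=O)c(ccc12)OC)OC.[Br-:4]`, what is the barrier, and how long are O6-C1 and C1-Br4 at the saddle?

The forecaster could see the structures, the two bonds that change, the level, the medium and what was asked, but it could see no number of the calculation. In the drawing, the allyl bromide carries bromine on C1, and O6 is a carboxylate oxygen on C3 of the substrate. O6-C1 forms and C1-Br4 breaks. The step is an SN2 attack on an alkyl halide by a carboxylate.

The forecaster reasoned that a carboxylate was a modest nucleophile, since its charge was shared over two oxygens. It thought that the amide group and the ring bearing the trifluoromethyl group would tame the carboxylate a little further. It reasoned that the attraction between the anion and its neutral partner would give no help to the barrier. It argued that charge would have to move from the carboxylate oxygens onto the departing bromide. The forecaster judged C1 a primary carbon, and it expected the adjacent vinyl group to lower the barrier compared with a simple alkyl bromide. Bromide should leave well, and the forecaster thought that the strong ester bond would make the step clearly downhill. The forecaster inferred a somewhat early transition state from that driving force. C1-Br4 should be stretched there only in part, and O6-C1 should be long compared with the product.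

A neural network potential named OrbMol v2 gave both energies and geometries. The scale is gas-phase free energy (298 K and 1 atm, low modes after Grimme), from the partners' complex, save where noted. The calculation arrives at a barrier that comes to 15.0 kcal/mol. The blind guess of 14.0 kcal/mol for the barrier ended up 1.0 kcal/mol too low. The barrier rests on one initial conformer.

Next come the bonds. GFN2-xTB yielded the Wiberg bond orders and the charges. Computed values include an O6-C1 bond order of 0.26 in the transition state, a C1-Br4 bond order of 0.49 and a C3-O6 bond order of 1.41.

For the new bond, the optimised structures give O6-C1 of length 1.46 Å at the path's product end and O6-C1 measuring 2.10 Å at the transition state. The forecast of 2.05 Å for O6-C1 was 0.05 Å too short.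

On the bromine side, the computed geometries have C1-Br4 at 1.98 Å in the path's first minimum and C1-Br4 measuring 2.48 Å in the transition structure. The guess of 2.30 Å for C1-Br4 was 0.18 Å too short. The potential imitates ωB97M-V in def2-TZVPD.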